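The reactant `O=[C:9]1[CH2:8][CH2:5][C@@H:2]1c1ncco1` carries a carbonyl group at C9 and, on the neighbouring ring carbon C2, an oxazole ring, while C8 and C5 are plain methylene carbons. The reaction as drawn is `O=[C:9]1[CH2:8][CH2:5][C@@H:2]1c1ncco1>>O=[C:9]=[CH2:8].c1coc([CH:2]=[CH2:5])n1`. As drawn, from left to right, this step is a [2+2] cycloreversion of a cyclobutanone to a ketene and an alkene.

The ring of the reactant holds four carbons in the sequence C9, C8, C5, C2, and the bond from C2 to C9 closes it. C9 bears the carbonyl oxygen and no hydrogen. C8 and C5 bear two hydrogens each. C2 bears one hydrogen and the oxazole ring, and it is the one stereocentre of the molecule as drawn. The oxazole is a five-membered ring of three carbons, one nitrogen and one oxygen, and it is attached to C2 through the carbon that lies between its nitrogen and its oxygen. This ring stands unchanged on both sides of the arrow, and the carbonyl oxygen stays on C9.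

Two bonds of the four-membered ring break: C8-C5 and C2-C9. They lie opposite each other in the ring and share no atom. The two remaining ring bonds are the ones that change in order: C8-C9 rises to a double bond, and C5-C2 rises to a double bond. The four-membered ring is gone, and two molecules stand in its place. In the ketene `[CH2:8]=[C:9]=O`, C9 bears the oxygen and a double bond to the methylene end C8. In `[CH2:5]=[CH:2]c1ncco1`, C2 bears the hydrogen, the oxazole ring and a double bond to the methylene end C5, and it is a stereocentre no longer.

Counted from the reactant at its lowest located minimum: electronic energies, gas phase, geometries from B3LYP-D3(BJ)/def2-SVP throughout. At B3LYP-D3(BJ)/def2-SVP this step's barrier is 49.1 kcal/mol, at B3LYP-D3(BJ)/def2-TZVP 45.7 kcal/mol: a move by -3.4 kcal/mol. For that change the class's median is -3.5 kcal/mol over 41 steps computed alike; eight of ten lie between -4.3 kcal/mol and -2.9 kcal/mol; this step lies inside that span. For a next step of this class computed alike: add the class's median to the barrier at B3LYP-D3(BJ)/def2-SVP and allow for 0.8 kcal/mol: so near the sum came to the barrier at B3LYP-D3(BJ)/def2-TZVP in eight of ten or more of these steps. On this step itself 49.1 kcal/mol with the median added gives 45.6 kcal/mol, 0.1 kcal/mol from the 45.7 kcal/mol at B3LYP-D3(BJ)/def2-TZVP: within that allowance.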